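Look at the drawing with me: `CC(=O)[N:7]1[CH2:5][CH:1]=[C:6]1C#N>>CC(=O)/[N:7]=[C:6](\C#N)[CH:1]=[CH2:5]`. The left-hand structure is a four-membered ring of one nitrogen and three carbons. Now walk round it. N7 carries an acetyl group. Next to it sits C6, which carries the cyano group and is joined by a double bond to C1. C1 bears one hydrogen, and C5, the methylene carbon, closes the ring back to N7. The step drawn here, read from left to right, is a ring opening of N-acyl-2-azetines to N-acyl-1-azadienes.

What has to happen, then? Compare the two sides atom by atom. One bond breaks, N7-C5. On the right, N7-C6 rises to a double bond, C1-C5 rises to a double bond, and C6-C1 drops to a single bond. So the ring is gone, and the acetyl group and the cyano group now sit on an open chain, at the two ends of the new double bond between N7 and C6.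

Put your questions now. How far does N7-C5 stretch at the saddle point? Do the other bonds move along with it, or does one of them hang back? Does N7 pick up charge as it lets go of C5, and what happens on C5? How high is the climb?

One word on the numbers to come: the charges are IAO charges and the bond orders are of Wiberg's kind, in the IAO basis, at B3LYP-D3(BJ)/def2-SVP.

Take the breaking bond. The optimised structures have an N7-C5 distance of 1.48 Å at the reactant end of the path, then an N7-C5 distance of 2.06 Å at the transition state. How far along is that bond? N7-C5 has covered 47% of the way to its product bond order. And its neighbours? Around the breaking bond you find N7-C6 with a bond order of 1.35, C1-C5 with a bond order of 1.35 and C6-C1 with a bond order of 1.43.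

So where between the two ends does this structure lie? This is a central transition state. How many stages does the path take? The path runs in one stage.

Now the charge question. The calculation places a charge of -0.17 e on N7 at the reactant end of the path and a charge of -0.12 e on C5. Then come a charge of -0.24 e on N7 at the transition state and a charge of -0.11 e on C5.

That brings you to the climb. The setting, unless another is named: electronic energy, ωB97M-V/def2-TZVP//B3LYP-D3(BJ)/def2-SVP, the gas phase, with a barrier measured from the minimum at the reactant end of the path. How high is it? The step has to pass a barrier of 37.7 kcal/mol in electronic energy above the minimum at the reactant end of the path at ωB97M-V/def2-TZVP//B3LYP-D3(BJ)/def2-SVP in the gas phase. Does the medium matter? Going from the gas phase to the SMD (solvation model based on density) continuum model of acetonitrile at B3LYP-D3(BJ)/def2-SVP, in electronic energy, moves the barrier, counted from the reactant at its lowest located minimum, by 0.7 kcal/mol: the two values count as about the same. And where does the step end? It ends with a reaction energy of -6.4 kcal/mol in electronic energy between the minima at the two ends of the path at ωB97M-V/def2-TZVP//B3LYP-D3(BJ)/def2-SVP in the gas phase.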